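What stays the same in both reactions is the frame around the reacting atoms. Drawn for the pentafluorophenyl member, the step is `C[N+:5]([B-:1](F)(F)[CH2:8][C:2](c1c(F)c(F)c(F)c(F)c1F)=[CH2:9])=[CH2:6]>>C[N:5]([B:1](F)F)[CH2:6][CH2:9][C:2](c1c(F)c(F)c(F)c(F)c1F)=[CH2:8]`. The 3-pyridyl member starts from `[CH2:9]=[C:2]([CH2:8][B-:1](F)(F)[N+:5](=[CH2:6])C)c1cccnc1`, with the same atoms in the same places. B1 carries two fluorines and the carbon C8, and it is bonded to the positively charged N5. N5 holds the methylene end C6 by a double bond. C2 stands between C8 and the other methylene end, C9.

Reading across the arrow, C9-C6 forms and C8-B1 breaks. C2-C8 rises to a double bond, while C9-C2 and N5-C6 each drop to a single bond. The reacting atoms form a ring of six atoms at the transition state, a chair in both members.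

The one change is the group on C2. C2 keeps its three neighbours, and it sits next to C9, which gains a bond, and next to C8, which loses one. What does swapping this group do to the barrier? Which of the two bonds shows the swap at the transition state? And where does the step end?

Energies come first: unless something else is named, an energy here is an electronic energy at ωB97M-V/def2-TZVP on geometries from B3LYP-D3(BJ)/def2-SVP in the gas phase and a barrier is counted from the reactant at its lowest located minimum. For the barrier, from the pentafluorophenyl member to the 3-pyridyl member the barrier in electronic energy above the reactant at its lowest located minimum at ωB97M-V/def2-TZVP//B3LYP-D3(BJ)/def2-SVP in the gas phase goes down by 2.7 kcal/mol, from 11.1 kcal/mol to 8.4 kcal/mol.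

Now the two saddle points, taking C9-C6 and then C8-B1 in each. For the progress of these bonds and the charges on them, the bond orders are of Wiberg's kind, in the IAO basis and the charges are IAO charges, at B3LYP-D3(BJ)/def2-SVP. The pentafluorophenyl member has lengths of 2.09 Å for C9-C6 and 1.79 Å for C8-B1 at the transition state of the pentafluorophenyl member. The 3-pyridyl member has lengths of 2.10 Å for C9-C6 and 1.76 Å for C8-B1 at the transition state of the 3-pyridyl member. Setting the members side by side, the two members are about the same in the C9-C6 distance, the charge on C9, the charge on C8, the charge on B1 and the charge on C6, all at the transition state.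

How evenly do the two bonds change? C9-C6 is further along than C8-B1 at the transition state of the 3-pyridyl member. And where on the path does the saddle point sit? The transition state is early in both members.

Then the end of the step: the reaction energy in electronic energy between the reactant and the product, each at its lowest located minimum at ωB97M-V/def2-TZVP//B3LYP-D3(BJ)/def2-SVP in the gas phase for the pentafluorophenyl member, -23.2 kcal/mol, and that for the 3-pyridyl member, -23.1 kcal/mol, are about the same. Finally, for the same two reactants, the barrier in electronic energy above the reactant at its lowest located minimum at B3LYP-D3(BJ)/def2-SVP in the gas phase for the pentafluorophenyl member, 7.1 kcal/mol, is higher than that for the 3-pyridyl member, 4.2 kcal/mol.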